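Bonds to track in `c1cc([CH:1]=[CH2:10])cs1.Fc1cc(F)cc([C:7](=[O:2])[O:5][OH:8])c1>>c1cc([C@@H:1]2[CH2:10][O:8]2)cs1.Fc1cc(F)cc([C:7]([OH:2])=[O:5])c1`: C10-O8, C1-O8 and H8-O2 form, O8-H8 and O8-O5 break. O8 leaves the peracid and ends up bonded to both C1 and C10, and H8 ends up on O2. C10-C1 drops to a single bond. On the acid side, O5-C7 rises to a double bond and C7-O2 drops to a single bond. The thiophene ring and the two fluorines stay as drawn.

The step drawn here, read from left to right, is an epoxidation of an alkene by a peracid (the Prilezhaev reaction).

Note to self: this is one saddle point, yet "the barrier" can be quoted as several correct numbers. How high does it stand over the separated molecules? How far does the number move when the kind of energy changes, and how far when the level changes on the same geometries? Where does the path end?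

Start with the convention for these notes: the level is ωB97M-V/def2-TZVP//B3LYP-D3(BJ)/def2-SVP in the gas phase and the energies are given in electronic energy, unless something else is named; a barrier is counted from the separated molecules. On that footing the step costs a 21.2 kcal/mol barrier in electronic energy above the separated molecules at ωB97M-V/def2-TZVP//B3LYP-D3(BJ)/def2-SVP in the gas phase.

Now walk through the kinds of energy, starting from that bare number. Zero-point energy is the next term to switch on, and the calculation has a 21.0 kcal/mol barrier in electronic energy with zero-point energy above the separated molecules at ωB97M-V/def2-TZVP//B3LYP-D3(BJ)/def2-SVP in the gas phase. Enthalpy comes after it, with a 21.1 kcal/mol barrier in enthalpy above the separated molecules at ωB97M-V/def2-TZVP//B3LYP-D3(BJ)/def2-SVP in the gas phase. Then the one that needs a definition: the free energy of activation is the free-energy difference between the saddle point and the separated molecules at a given temperature and standard state, the quantity that enters the rate constant in transition state theory. With harmonic vibrations the step carries a 32.0 kcal/mol barrier in free energy (harmonic, 1 atm) above the separated molecules at ωB97M-V/def2-TZVP//B3LYP-D3(BJ)/def2-SVP in the gas phase. Seen from the geometry's own level, going from electronic energy to free energy (harmonic, 1 atm) at B3LYP-D3(BJ)/def2-SVP in the gas phase raises the barrier, counted from the separated molecules, by 10.8 kcal/mol. Low modes are the next switch, and with the treatment after Grimme the step carries a 34.3 kcal/mol barrier in free energy (low modes after Grimme, 1 atm) above the separated molecules at ωB97M-V/def2-TZVP//B3LYP-D3(BJ)/def2-SVP in the gas phase. The standard state is the final switch. Harmonic vibrations there give a 30.1 kcal/mol barrier in free energy (harmonic, 1 M) above the separated molecules at ωB97M-V/def2-TZVP//B3LYP-D3(BJ)/def2-SVP in the gas phase. The low-mode treatment there gives a 32.4 kcal/mol barrier in free energy (low modes after Grimme, 1 M) above the separated molecules at ωB97M-V/def2-TZVP//B3LYP-D3(BJ)/def2-SVP in the gas phase.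

On to the level question, with the structures left untouched. With the saddle point and the minima on both sides kept as optimised at B3LYP-D3(BJ)/def2-SVP, the barrier in electronic energy above the separated molecules in the gas phase comes to 9.7 kcal/mol at B3LYP-D3(BJ)/def2-SVP, 10.4 kcal/mol at B3LYP-D3(BJ)/def2-TZVP, 17.9 kcal/mol at ωB97X-D/6-311+G(d,p), 20.0 kcal/mol at ωB97X-D/def2-SVP and 21.2 kcal/mol at ωB97M-V/def2-TZVP.

Now the geometry's own level as the yardstick, one comparison at a time. Set against B3LYP-D3(BJ)/def2-SVP, B3LYP-D3(BJ)/def2-TZVP//B3LYP-D3(BJ)/def2-SVP moves the barrier, counted from the separated molecules, by 0.7 kcal/mol, which counts as about the same, both in electronic energy in the gas phase. The next comparison: set against B3LYP-D3(BJ)/def2-SVP, ωB97X-D/6-311+G(d,p)//B3LYP-D3(BJ)/def2-SVP raises the barrier, counted from the separated molecules, by 8.2 kcal/mol, both in electronic energy in the gas phase. And the remaining one: set against B3LYP-D3(BJ)/def2-SVP, ωB97X-D/def2-SVP//B3LYP-D3(BJ)/def2-SVP raises the barrier, counted from the separated molecules, by 10.3 kcal/mol, both in electronic energy in the gas phase.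

On to the end of the path. The step ends with a reaction energy of -49.3 kcal/mol in electronic energy between the minima at the two ends of the path at B3LYP-D3(BJ)/def2-SVP in the gas phase. It also has a reaction energy of -50.8 kcal/mol in electronic energy between the minima at the two ends of the path at ωB97M-V/def2-TZVP//B3LYP-D3(BJ)/def2-SVP in the gas phase.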